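The groups on and next to the reacting atoms can be read off the step as drawn: `C=CC[N+:5](=[CH2:9])[O-:8].FC(F)(F)C(F)(F)[CH:2]=[CH2:1]>>C=CC[N:5]1[CH2:9][C@@H:2](C(F)(F)C(F)(F)F)[CH2:1][O:8]1`.

As drawn, from left to right, this step is a 1,3-dipolar cycloaddition of a nitrone to an alkene.

What sits at the reacting atoms of each molecule? In the nitrone `C=CC[N+:5](=[CH2:9])[O-:8]`, N5 carries an allyl group and a positive formal charge. N5 is joined by a double bond to C9, a methylene end, and by a single bond to O8, which carries a negative formal charge. In the alkene `FC(F)(F)C(F)(F)[CH:2]=[CH2:1]`, the double bond runs between C1 and C2. C1 is a methylene end with two hydrogens, while C2 bears one hydrogen and a pentafluoroethyl group.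

Which bonds change, and between which atoms? Two bonds form in the same step. C9-C2 joins the methylene end of the nitrone to the alkene carbon that bears the pentafluoroethyl group, and O8-C1 joins the oxygen to the methylene end of the alkene. C9-N5 drops to a single bond, and C2-C1 drops to a single bond. The double bond of the allyl group is drawn unchanged on both sides of the arrow.

What is new in the product `C=CC[N:5]1[CH2:9][C@@H:2](C(F)(F)C(F)(F)F)[CH2:1][O:8]1`? A ring now runs through N5, C9, C2, C1 and O8, and the formal charges on N5 and O8 are gone. N5 keeps its allyl group, and C2 is a stereocentre that bears the pentafluoroethyl group.

What shape does the step take at its saddle point? There the reacting atoms form a ring of five atoms, and the transition state is endo.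

Electronic energies in the gas phase, barriers from the complex of the two partners; both levels on geometries from B3LYP-D3(BJ)/def2-SVP. Counted from the separated molecules this step's barrier at B3LYP-D3(BJ)/def2-SVP is 1.8 kcal/mol: the two first bind to a complex 8.2 kcal/mol below them, and it is from that complex that the climb to the saddle point starts; so the barriers here count from it. The depth of the complex is no sharp number here: in a double-zeta basis close partners borrow each other's basis functions, and that lowers both the complex and the transition state by a few kcal/mol against the separated molecules.

From B3LYP-D3(BJ)/def2-SVP to B3LYP-D3(BJ)/def2-TZVP this step's barrier goes from 10.0 kcal/mol to 13.1 kcal/mol: by +3.1 kcal/mol. Among the 386 steps of its class computed alike the median move is +2.5 kcal/mol; between +1.7 kcal/mol and +3.1 kcal/mol lie eight of ten: this step lies at the upper edge of that span. The barrier at B3LYP-D3(BJ)/def2-SVP with the class's median added came within 0.8 kcal/mol of the barrier at B3LYP-D3(BJ)/def2-TZVP in eight of ten or more of these steps: allow for as much on a next step of the class. For this step too the sum came within the allowance: 12.5 kcal/mol, 0.6 kcal/mol from its barrier at B3LYP-D3(BJ)/def2-TZVP; with nothing added the two barriers lie 3.1 kcal/mol apart; this step is one of the 386 steps counted.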